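Which bonds have to be made and which broken between the labelled atoms here? Read them off the reaction: `C[C@@H:9](C(=O)C(F)(F)F)[c:4]1[n:3][o:1][c:7](=O)[o:5]1>>C[C@@H:9](C(=O)C(F)(F)F)[N:3]=[C:4]=[O:5].O=[C:7]=[O:1]`. The step drawn here, read from left to right, is a loss of carbon dioxide from a dioxazolone to an isocyanate (the Lossen type). One bond forms, C9-N3. Three bonds break: C9-C4, N3-O1 and C7-O5. Two further bonds change their order: C4-O5 rises to a double bond, and O1-C7 rises to a double bond.

What does the reactant look like? It has one five-membered ring. The ring runs from C4 through N3, O1, C7 and O5 back to C4, and you find the two ring oxygens O1 and O5 both bonded to C7. C7 also bears a carbonyl oxygen outside the ring, an atom without a label that stays on C7 through the step. N3 bears nothing outside the ring.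

And what hangs on C4? The one substituent there is C9, a stereocentre. C9 bears a hydrogen, a methyl group and a trifluoroacetyl group, which is a ketone carbonyl whose carbon carries the trifluoromethyl group. You will see that these three groups stay on C9 unchanged.

What is new at the end? The ring is gone, and two molecules stand in its place. C9 now bears N3 where it bore C4, with its three groups in the same drawn arrangement. N3 carries C4 and C4 carries O5, and this chain is the isocyanate group. C7 holds O1 and its carbonyl oxygen as carbon dioxide.

Gas phase, electronic energies, barriers from the reactant at its lowest located minimum; the geometries come from B3LYP-D3(BJ)/def2-SVP. 36.9 kcal/mol at B3LYP-D3(BJ)/def2-SVP, 33.5 kcal/mol at B3LYP-D3(BJ)/def2-TZVP: this step's barrier moves by -3.4 kcal/mol between the two. The class's own record, 132 steps computed alike: a median move of -3.9 kcal/mol, eight of ten from -4.5 kcal/mol to -3.1 kcal/mol: this step lies inside that span. For a next step of this class computed alike: add the class's median to the barrier at B3LYP-D3(BJ)/def2-SVP and allow for 0.8 kcal/mol: so near the sum came to the barrier at B3LYP-D3(BJ)/def2-TZVP in eight of ten or more of these steps. This step's own sum, 33.0 kcal/mol, misses its barrier at B3LYP-D3(BJ)/def2-TZVP by 0.5 kcal/mol: within the allowance. On the same geometries the more reliable ωB97M-V/def2-TZVP gives this step a barrier of 40.7 kcal/mol.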